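What barrier belongs to this step, `CC(=O)N(C)C[C:1]#[CH:4].C[S:2][OH:8]>>CC(=O)N(C)C[C:1](=[CH2:4])[S@:2](C)=[O:8]`, and what should I allow for on a next step of its kind?

Let us start with the bonds that have to be made and broken: C4-H8 forms, C1-S2 forms, and O8-H8 breaks. The step drawn here, read from left to right, is a syn addition of a sulfenic acid to an alkyne over five centres, giving the vinyl sulfoxide. Now look at each molecule. The alkyne is `[CH:4]#[C:1]CN(C)C(C)=O`, and its triple bond runs between C1 and C4. C4 is the terminal carbon and bears one hydrogen. C1 bears a methylene group, which leads to an amide nitrogen that also carries a methyl group and an acetyl group. The sulfenic acid is `C[S:2][OH:8]`, in which S2 bears a methyl group and O8, and O8 bears H8. In the product, `[CH2:4]=[C:1](CN(C)C(C)=O)[S@:2](C)=[O:8]`, C4-C1 is a double bond. C4 is now a methylene end with the former H8 as one of its two hydrogens, and C1 bears S2 in place of a hydrogen-free alkyne end. S2 is a stereocentre as drawn, and its bond to oxygen is drawn double.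

Gas phase, electronic energies, barriers from the separated molecules; the geometries come from B3LYP-D3(BJ)/def2-SVP. From B3LYP-D3(BJ)/def2-SVP to ωB97M-V/def2-TZVP this step's barrier goes from 4.8 kcal/mol to 10.8 kcal/mol: by +6.0 kcal/mol. The moves of 338 steps computed alike in its class have the median +6.1 kcal/mol; eight of ten of those steps lie between +5.4 kcal/mol and +6.8 kcal/mol: this step lies inside that span. An estimate for a next step of the class computed alike: its barrier at B3LYP-D3(BJ)/def2-SVP and the class's median on top, 0.7 kcal/mol either way, for the barrier at ωB97M-V/def2-TZVP; eight of ten or more of the counted steps bear that out. By themselves this step's two barriers differ by 6.0 kcal/mol; counting the median in, the sum is 10.9 kcal/mol, the distance 0.1 kcal/mol: within the allowance. This step is itself among the 338 steps counted.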